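`CC[C:7](=[CH2:5])[N-:6][N+:1]#[C:8]c1ccccc1>>CC[C:7]1=[N:6][N:1]=[C:8](c2ccccc2)[CH2:5]1`

`FC(F)[C:7](=[CH2:5])[N-:6][N+:1]#[C:8]c1ccccc1>>FC(F)[C:7]1=[N:6][N:1]=[C:8](c2ccccc2)[CH2:5]1`

One class holds both reactions shown: taken from left to right as drawn, either one is a 1,5-electrocyclisation of an N-vinyl nitrile imine.

Same in both reactions: an open chain of five atoms, C5, C7, N6, N1, C8, with a methylene carbon, C5, at one end and a phenyl ring on C8 at the other. Left-hand side of each: C5 is double-bonded to C7, C7 is singly bonded to N6, N6 carries the formal minus charge, N1 the formal plus, and N1 is triple-bonded to C8. Right-hand side of each: a neutral five-membered ring. C8-C5 forms and closes that ring. C7-C5 drops to a single bond. N6-C7 rises to a double bond. C8-N1, triple on the left, is double on the right, and both formal charges are gone.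

The one changed group: ethyl in the ethyl member, difluoromethyl in the difluoromethyl member. On each side it is bonded to C7, directly on an atom whose bonds change: on the left at the end of the double bond to C5, on the right on the ring carbon double-bonded to N6. The two fluorines of the difluoromethyl member sit one atom further off, on the group's carbon attached to C7.

Structures are not part of the comparison: reactants and products are those optimised at B3LYP-D3(BJ)/def2-SVP for both levels; two reaction energies within 1.0 kcal/mol of each other are too close to call; otherwise the more negative one is named as the lower; a reaction energy is, for both members, the difference between the reactant and the product, each at its lowest located minimum, left-hand side subtracted from right-hand side; neither the kind of energy nor the medium changes: each number is an electronic reaction energy in the gas phase.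

At B3LYP/def2-SVP the reaction energy of the ethyl member is -38.4 kcal/mol and that of the difluoromethyl member -37.3 kcal/mol, so that the ethyl member lies 1.1 kcal/mol lower.

At B3LYP-D3(BJ)/def2-SVP the ethyl member shows a reaction energy of -40.3 kcal/mol, the difluoromethyl member one of -38.7 kcal/mol; the ethyl member's reaction energy is the lower of the two, by 1.6 kcal/mol.

Run the difluoromethyl member's reaction forwards and the ethyl member's backwards, on paper: the energy of that exchange is the difluoromethyl member's reaction energy less the ethyl member's.

The shifts from B3LYP/def2-SVP to B3LYP-D3(BJ)/def2-SVP are -1.9 kcal/mol (the ethyl member) and -1.4 kcal/mol (the difluoromethyl member): the difference goes from +1.1 kcal/mol to +1.6 kcal/mol, a change of 0.5 kcal/mol.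

The count for this class covers 86 pairs built from 59 reactions: the median sizes are 1.9 kcal/mol for the shift of a reaction energy and 0.4 kcal/mol for the change of a difference; in eight pairs out of ten the change stays at 0.6 kcal/mol or less; ranking is possible at B3LYP/def2-SVP for 49 pairs: at B3LYP-D3(BJ)/def2-SVP the ranking comes out the same in 44, opposite in 1, too close to call in 4; the pairs counted for the class include this pair.

Given a further pair from this class, the difference at B3LYP-D3(BJ)/def2-SVP can be put equal to the one at B3LYP/def2-SVP, a rule that is off by 0.6 kcal/mol or less eight times out of ten; of the 49 ranked pairs the ranking survives in 44; one reaction energy alone shifts by 1.9 kcal/mol in the median, at least double the 0.4 kcal/mol of a difference; whether either level is right in itself, these counts do not say.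

This pair's own difference changes by 0.5 kcal/mol between the two settings, within the rule's 0.6 kcal/mol; at B3LYP/def2-SVP as at B3LYP-D3(BJ)/def2-SVP, the lower reaction energy belongs to the ethyl member.

How often such an estimate holds was counted on some computed cases of the class; for further cases it may hold less often.

B3LYP-D3(BJ)/def2-SVP puts the reaction energies too high: on the same geometries ωB97M-V/def2-TZVP gives -51.6 kcal/mol for the ethyl member and -50.5 kcal/mol for the difluoromethyl member.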